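In `c1ccc(-c2cc[n:3]cc2)cc1.[CH2:5]1[O:2][O:1]1>>c1ccc(-c2cc[n+:3]([O-:2])cc2)cc1.[CH2:5]=[O:1]`, N3 is the ring nitrogen of a six-membered ring, bonded to its two ring neighbours and carrying no substituent, hydrogen or charge. Each of those neighbours is a carbon bearing one hydrogen, and the phenyl group stands on the ring carbon opposite N3. The second molecule is a three-membered ring of C5, O1 and O2, with the two oxygens bonded to each other and each bonded to C5. C5 bears two hydrogens and no other group, and neither oxygen carries a substituent. The step drawn here, read from left to right, is an oxidation of a pyridine at nitrogen to its N-oxide by a dioxirane. The two oxygens are equivalent in the unlabelled drawing; the labels mark O2 as the atom transferred and O1 as the atom that remains on C5. N3-O2 forms, joining the nitrogen to the transferred oxygen. O2-O1 breaks and O2-C5 breaks, which opens the three-membered ring. O1-C5 rises to a double bond. What is new in the products is a nitrogen-oxygen bond at N3, which now bears a formal positive charge, with a formal negative charge on O2, and a molecule of formaldehyde built from C5 and O1. Electronic energies in the gas phase, barriers from the separated molecules; both levels on geometries from B3LYP-D3(BJ)/def2-SVP. At M06-2X/def2-TZVP this step's barrier is 23.6 kcal/mol, at ωB97M-V/def2-TZVP 20.1 kcal/mol: a move by -3.5 kcal/mol. The moves of 33 steps computed alike in its class have the median -3.4 kcal/mol; eight of ten moves range from -3.6 kcal/mol to -3.2 kcal/mol: this step lies inside that span. For a next step computed alike, put the ωB97M-V/def2-TZVP barrier at the M06-2X/def2-TZVP barrier plus the class's median, allowance 0.2 kcal/mol: the sum lay that near in eight of ten or more of the steps counted. Left as it stands, this step's 23.6 kcal/mol at M06-2X/def2-TZVP lies 3.5 kcal/mol from its barrier at ωB97M-V/def2-TZVP; counting the median in, the sum is 20.2 kcal/mol, the distance 0.1 kcal/mol: within the allowance. This step does not belong to the 33 steps counted.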